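I start with what the forecaster could see. It had the two drawn structures, the list of bonds that change, the level and the medium. It had no energy, no distance and no bond order from the calculation.

Let me read the structures myself. The reactant is `[CH:7]1=[CH:8][CH:1](C2OCCO2)[CH:5]=[CH:6]1`. A five-membered carbon ring carries two double bonds and one saturated carbon. That saturated carbon is C1. It bears H1 and the dioxolane ring. The product is `[CH:7]1=[CH:6][CH2:5][C:1](C2OCCO2)=[CH:8]1`. Now the former H1 stands on C5, the ring neighbour of C1. With labels the whole step is `C1COC([C@@H:1]2[CH:8]=[CH:7][CH:6]=[CH:5]2)O1>>C1COC([C:1]2=[CH:8][CH:7]=[CH:6][CH2:5]2)O1`. I commit to the bookkeeping. H1-C1 breaks. H1-C5 forms. The dioxolane ring stays on C1 and is untouched.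

Now the forecast. The forecaster pictured a hydrogen shift in a single pericyclic event. It reasoned that H1 would bridge C1 and C5 on the way across. The forecaster argued that the ring should keep the two carbons close, so the climb should cost what such a shift in this kind of ring usually costs. The forecaster thought the acetal group would perturb the ring electrons only weakly, since its oxygen atoms would be one bond removed from the ring. The forecaster assumed a small stabilising effect of the substituent on the transition state. For the geometry it expected H1 roughly midway between the two carbons. Both partial bonds should be stretched beyond a normal bond from carbon to hydrogen. The forecaster guessed H1-C1 to be the shorter of the two. For the position of the transition state along the path, the guess was central.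

On to the calculation, geometry before energy. I take the starting value for scale: the optimised reactant has an H1-C1 distance of 1.11 Å at the reactant end of the path. At the saddle point that bond is stretched, with an H1-C1 distance of 1.31 Å at the transition state. On this length, the forecast of 1.38 Å for H1-C1 is 0.07 Å longer than the calculated value and counts as a hit. Next the other contact. The same structure shows an H1-C5 distance of 1.32 Å. The forecast of 1.42 Å for H1-C5 is 0.10 Å longer than the calculated value and counts as a hit. The vibration along the path appears as a single imaginary frequency of 1189i cm-1.

How far have the bonds come? I need a convention before I go on: charges are IAO charges and bond orders are Wiberg bond orders in the IAO basis, at B3LYP-D3(BJ)/def2-SVP. The migrating hydrogen keeps a bond order of 0.43 for H1-C1 at the transition state and has a bond order of 0.43 for H1-C5. In terms of progress, on average the two forming and breaking bonds stand at 50% of their change in bond order. As for where the saddle point lies, the blind forecast that the transition state would be central holds: this is a central transition state.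

The ring bonds deserve a look as well. The computed structure carries a bond order of 1.34 for C1-C8 at the transition state and a bond order of 1.38 for C6-C5. The two remaining bonds come with a bond order of 1.46 for C8-C7 and a bond order of 1.45 for C7-C6.

The energy is what remains. One convention again: barriers are counted from the minimum at the reactant end of the path; unless something else is named they are given in electronic energy, in the gas phase, at ωB97M-V/def2-TZVP//B3LYP-D3(BJ)/def2-SVP. The two ends of the path are linked by a reaction energy in electronic energy between the minima at the two ends of the path at ωB97M-V/def2-TZVP//B3LYP-D3(BJ)/def2-SVP in the gas phase that comes to -2.2 kcal/mol. The climb itself comes out as a barrier of 26.0 kcal/mol in electronic energy above the minimum at the reactant end of the path at ωB97M-V/def2-TZVP//B3LYP-D3(BJ)/def2-SVP in the gas phase. Regarding that height, the blind forecast of 26.5 kcal/mol for the barrier in electronic energy above the minimum at the reactant end of the path at ωB97M-V/def2-TZVP//B3LYP-D3(BJ)/def2-SVP in the gas phase lies 0.5 kcal/mol over the calculated value and counts as a hit.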